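`CS[C:2](=[S:8])[O:6][c:9]1ccc(-c2ccc(Br)cc2)cc1`

Start at C2 in the drawn reactant. It carries a sulfur atom that bears a methyl group, a double bond to S8 and a single bond to O6. O6 links C2 to C9, a carbon of a benzene ring. The position opposite C9 on that ring holds a second benzene ring, and this second ring has a bromine atom opposite its link to the first. The step as drawn is `CS[C:2](=[S:8])[O:6][c:9]1ccc(-c2ccc(Br)cc2)cc1>>CS[C:2]([S:8][c:9]1ccc(-c2ccc(Br)cc2)cc1)=[O:6]`.

Which bonds have to change? C9-S8 forms and C9-O6 breaks. O6-C2 rises to a double bond and C2-S8 drops to a single bond. The sulfur atom with the methyl group stays on C2, and both benzene rings stay as drawn. As drawn, from left to right, this step is a 1,3 shift of an aryl group from oxygen to sulfur in O-aryl thiono compounds.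

Where do the structures come from? The saddle point and the minima on both sides were optimised at B3LYP-D3(BJ)/def2-SVP in the gas phase, and each other level is a single point on those same structures. Three questions are open: what does each other level do to the barrier, how high is the barrier at each level, and where does the product lie against the reactant? Energies are given in electronic energy at B3LYP-D3(BJ)/def2-SVP in the gas phase and a barrier is counted from the reactant at its lowest located minimum, unless something else is named.

What does each other level do to the barrier? The single points open with B3LYP/6-31G(d). With B3LYP-D3(BJ)/def2-SVP as the reference, B3LYP/6-31G(d)//B3LYP-D3(BJ)/def2-SVP moves the barrier, counted from the reactant at its lowest located minimum, by no more than 0.6 kcal/mol, in electronic energy in the gas phase: the two values count as about the same. Then comes B3LYP-D3(BJ)/def2-TZVP. With B3LYP-D3(BJ)/def2-SVP as the reference, B3LYP-D3(BJ)/def2-TZVP//B3LYP-D3(BJ)/def2-SVP gives a barrier, counted from the reactant at its lowest located minimum, that is 2.3 kcal/mol lower, in electronic energy in the gas phase. The third single point is ωB97M-V/def2-TZVP. With B3LYP-D3(BJ)/def2-SVP as the reference, ωB97M-V/def2-TZVP//B3LYP-D3(BJ)/def2-SVP gives a barrier, counted from the reactant at its lowest located minimum, that is 1.5 kcal/mol higher, in electronic energy in the gas phase. Two remain, and the fourth is ωB97X-D/def2-SVP. With B3LYP-D3(BJ)/def2-SVP as the reference, ωB97X-D/def2-SVP//B3LYP-D3(BJ)/def2-SVP gives a barrier, counted from the reactant at its lowest located minimum, that is 4.2 kcal/mol higher, in electronic energy in the gas phase. The fifth is ωB97X-D/def2-TZVP. With B3LYP-D3(BJ)/def2-SVP as the reference, ωB97X-D/def2-TZVP//B3LYP-D3(BJ)/def2-SVP gives a barrier, counted from the reactant at its lowest located minimum, that is 2.1 kcal/mol higher, in electronic energy in the gas phase.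

How high, then, is the barrier at each level? The values come in the same order of levels, opening with the level of the geometry. Level after level on the same structures (the saddle point and the minima on both sides, from B3LYP-D3(BJ)/def2-SVP), the barrier in electronic energy above the reactant at its lowest located minimum in the gas phase reads 40.1 kcal/mol at B3LYP-D3(BJ)/def2-SVP, 39.5 kcal/mol at B3LYP/6-31G(d), 37.8 kcal/mol at B3LYP-D3(BJ)/def2-TZVP, 41.6 kcal/mol at ωB97M-V/def2-TZVP, 44.3 kcal/mol at ωB97X-D/def2-SVP and 42.2 kcal/mol at ωB97X-D/def2-TZVP.

Where does the product lie against the reactant? Again the level of the geometry opens the series, with a -13.5 kcal/mol reaction energy between the reactant and the product, each at its lowest located minimum, in electronic energy at B3LYP-D3(BJ)/def2-SVP in the gas phase. The single points begin with a -13.1 kcal/mol reaction energy between the reactant and the product, each at its lowest located minimum, in electronic energy at B3LYP/6-31G(d)//B3LYP-D3(BJ)/def2-SVP in the gas phase. Next stands a -15.9 kcal/mol reaction energy between the reactant and the product, each at its lowest located minimum, in electronic energy at B3LYP-D3(BJ)/def2-TZVP//B3LYP-D3(BJ)/def2-SVP in the gas phase. The third single point brings a -14.9 kcal/mol reaction energy between the reactant and the product, each at its lowest located minimum, in electronic energy at ωB97M-V/def2-TZVP//B3LYP-D3(BJ)/def2-SVP in the gas phase. The fourth brings a -13.3 kcal/mol reaction energy between the reactant and the product, each at its lowest located minimum, in electronic energy at ωB97X-D/def2-SVP//B3LYP-D3(BJ)/def2-SVP in the gas phase. The series closes with a -15.5 kcal/mol reaction energy between the reactant and the product, each at its lowest located minimum, in electronic energy at ωB97X-D/def2-TZVP//B3LYP-D3(BJ)/def2-SVP in the gas phase.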